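`C[C:3](C)=[S+:5][O-:8].COC(=O)[C:7](OC(C)=O)=[CH2:9]`

Two bonds have to be made, C3-C9 and O8-C7, and none is drawn as broken: `C[C:3](C)=[S+:5][O-:8].COC(=O)[C:7](OC(C)=O)=[CH2:9]>>COC(=O)[C@@:7]1(OC(C)=O)[O:8][S:5][C:3](C)(C)[CH2:9]1`. As drawn, from left to right, this step is a 1,3-dipolar cycloaddition of a sulfine (a thiocarbonyl oxide) to an alkene. The sulfine is `C[C:3](C)=[S+:5][O-:8]`. Its carbon C3 carries two methyl groups and a double bond to S5. S5 bears a formal positive charge and a single bond to O8, and O8 bears a formal negative charge. The alkene is `COC(=O)[C:7](OC(C)=O)=[CH2:9]`, with its double bond between C7 and C9. C9 is a methylene end, bonded to two hydrogens and C7. C7 carries two groups: a methoxycarbonyl group, joined through its carbonyl carbon, and an acetoxy group, joined through its oxygen. The product is `COC(=O)[C@@:7]1(OC(C)=O)[O:8][S:5][C:3](C)(C)[CH2:9]1`, one neutral molecule with a five-membered ring that runs C7, O8, S5, C3, C9 and back to C7. C3-C9 is a new bond between the dimethyl-bearing carbon of the sulfine and the methylene end of the alkene. O8-C7 is a new bond between the oxygen of the sulfine and the alkene carbon that bears the two groups. C3-S5 drops to a single bond. C9-C7 drops to a single bond. The formal charges on S5 and O8 are gone from the drawing. C3 now has four single bonds, to its two methyl groups, S5 and C9. C7 now has four different substituents, O8, C9, the methoxycarbonyl group and the acetoxy group, and the product is drawn with one configuration at this carbon. Each reaction energy is taken between the separate, relaxed molecules of the two sides; electronic energies in the gas phase are used throughout; the geometries come from B3LYP-D3(BJ)/def2-SVP and stay the same at both levels. From B3LYP/def2-SVP to B3LYP-D3(BJ)/def2-SVP this step's reaction energy goes from -31.8 kcal/mol to -41.1 kcal/mol: the reaction energy shifts by -9.3 kcal/mol. In this class, with 512 steps counted, the same change of level shifts the reaction energy by -9.6 kcal/mol in the median, by -11.6 kcal/mol to -7.4 kcal/mol in eight of ten; this step, one of those counted, lies inside that span. On a further step of the class, its reaction energy at B3LYP/def2-SVP less 9.6 kcal/mol stands for the one at B3LYP-D3(BJ)/def2-SVP; 2.2 kcal/mol is the margin, that span's farthest reach from its median; such a margin covers the move from one level to the other and says nothing of the error left at the second. For this step the rule yields -31.8 kcal/mol less 9.6 kcal/mol, that is -41.4 kcal/mol; the calculation at B3LYP-D3(BJ)/def2-SVP has -41.1 kcal/mol; the difference, 0.3 kcal/mol, is inside the margin. Oxidised sulfur needs a larger basis than def2-SVP. This step's reaction energy is better taken from ωB97M-V/def2-TZVP, which on the same geometries gives -34.5 kcal/mol.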